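Question: for the step `C[C:3](=[O:9])/[C:5](C#N)=[C:1](/C)[CH3:8]>>C/[C:3]([OH:9])=[C:5](\C#N)[C:1](C)=[CH2:8]`, what does a change among three levels of theory do to the barrier, and how high is the barrier at each of them?

Answer. C1 carries two methyl groups, and C8 is the carbon of one of them, bearing H8. C5, doubly bonded to C1, carries the cyano group and the acetyl carbon C3, whose oxygen is O9. Reading across to the right-hand side, H8 has left C8 and stands on O9: the H8-O9 bond forms and the H8-C8 bond breaks. C8-C1 rises to a double bond, C1-C5 drops to a single bond, C5-C3 rises to a double bond and C3-O9 drops to a single bond. The product therefore has a hydroxyl group on C3 and a methylene end on C1, and the cyano group stays on C5.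

The step drawn here, read from left to right, is a [1,5] sigmatropic shift of hydrogen from a methyl group, cis to the carbonyl group, to the oxygen of an enone or enal, giving a dienol.

The saddle point and the minima on both sides were optimised at B3LYP-D3(BJ)/def2-SVP. The other two levels, B3LYP/def2-SVP and PBE0-D3(BJ)/def2-SVP, are single points on those structures. What does each change of level do to the barrier, and how high is the barrier at each level? The level is B3LYP-D3(BJ)/def2-SVP in the gas phase and the energies are given in electronic energy, unless something else is named; a barrier is counted from the reactant at its lowest located minimum.

The shifts come before the barriers, beginning with the dispersion term, the part that separates the first two of these level names. At B3LYP-D3(BJ)/def2-SVP, in electronic energy, the D3(BJ) dispersion term moves the barrier, counted from the reactant at its lowest located minimum, by 0.1 kcal/mol, which counts as about the same. The next change is one of functional, with the basis set kept. Going from B3LYP-D3(BJ)/def2-SVP to PBE0-D3(BJ)/def2-SVP//B3LYP-D3(BJ)/def2-SVP, in electronic energy in the gas phase, lowers the barrier, counted from the reactant at its lowest located minimum, by 1.8 kcal/mol.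

Now the barriers themselves, in the same order of levels. Keeping the structures of the saddle point and of the minima on both sides as B3LYP-D3(BJ)/def2-SVP gave them, the barrier in electronic energy above the reactant at its lowest located minimum in the gas phase is 25.9 kcal/mol at B3LYP-D3(BJ)/def2-SVP, 26.0 kcal/mol at B3LYP/def2-SVP and 24.1 kcal/mol at PBE0-D3(BJ)/def2-SVP.

How does the right-hand side lie against the left-hand side? The calculation finds a reaction energy of 9.5 kcal/mol in electronic energy between the separate, relaxed molecules of the two sides at B3LYP-D3(BJ)/def2-SVP in the gas phase. Next in the same order of levels comes a reaction energy of 9.7 kcal/mol in electronic energy between the separate, relaxed molecules of the two sides at B3LYP/def2-SVP//B3LYP-D3(BJ)/def2-SVP in the gas phase. The third entry is a reaction energy of 8.7 kcal/mol in electronic energy between the separate, relaxed molecules of the two sides at PBE0-D3(BJ)/def2-SVP//B3LYP-D3(BJ)/def2-SVP in the gas phase.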